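Student: Which bonds change in this step, and what margin do I keep on its barrier for a further step of its kind?

Tutor: Begin with the drawing, `Br[C:9]#[N+:5][O-:1].CO/[CH:7]=[CH:8]/C=O>>CO[C@H:7]1[O:1][N:5]=[C:9](Br)[C@@H:8]1C=O`, and read the groups on its reacting atoms. C9 of `[O-:1][N+:5]#[C:9]Br` carries a bromine atom, C7 of `CO/[CH:7]=[CH:8]/C=O` carries a methoxy group, and C8, its neighbour across the double bond, carries a formyl group. The step drawn here, read from left to right, is a 1,3-dipolar cycloaddition of a nitrile oxide to an alkene. In the nitrile oxide, C9 is triple-bonded to N5, N5 bears the formal positive charge, and O1, single-bonded to N5, bears the formal negative charge. The alkene is drawn trans, with one hydrogen on each of C7 and C8. Two bonds form: C9-C8 joins the bromine-bearing carbon to the formyl-bearing carbon, and O1-C7 joins the oxygen to the methoxy-bearing carbon. C8-C7 drops to a single bond, and C9-N5, triple in the drawing, is a double bond in `CO[C@H:7]1[O:1][N:5]=[C:9](Br)[C@@H:8]1C=O`. The product carries no formal charges. Its atoms C7, O1, N5, C9 and C8 make up a five-membered ring, and C7 and C8 are its two drawn stereocentres.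

As its zero a barrier has the separated molecules; barriers are told in electronic energy, at B3LYP-D3(BJ)/def2-SVP; nothing was optimised in a solvent model: the gas-phase geometries are kept, and the energy in such a model is computed on them as they are. This step has a barrier of 5.7 kcal/mol in the gas phase and one of 8.5 kcal/mol in a conductor-like polarizable continuum model of acetonitrile: the change of medium shifts the barrier by +2.8 kcal/mol. In the class as counted, 1,540 steps, the barrier shifts by a median of +1.6 kcal/mol, in eight of ten steps by +0.8 kcal/mol to +3.0 kcal/mol; this step, itself counted, lies within that span. Should a further step of the class come up, the estimate of the barrier in the conductor-like model of acetonitrile is the value in the gas phase plus 1.6 kcal/mol; the margin on that is 1.4 kcal/mol (so far does the span reach from its median); the margin tells how well the one medium's barrier can stand in for the other's, nothing on the continuum model's accuracy; the margin of this class is larger than half of its median shift (1.4 kcal/mol against 1.6 kcal/mol): in eight of ten counted steps the barrier shifts the same way, by +0.8 kcal/mol at one end and +3.0 kcal/mol at the other. Worked through for this step, 5.7 kcal/mol plus 1.6 kcal/mol equals 7.3 kcal/mol, and the calculation in the conductor-like model of acetonitrile has 8.5 kcal/mol, and that leaves 1.2 kcal/mol, inside the margin; had nothing been added, 2.8 kcal/mol would lie between the two.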